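`Fc1ccccc1[CH2:4][OH:6].C/[CH:2]=[N:1]/C`

On the left, the alcohol carbon C4 carries the hydroxyl group O6-H6, the hydrogen H4 and a benzene ring with a fluorine on the neighbouring ring carbon. In the imine, C2 carries a methyl group and N1 carries the other methyl group. Drawn out, the reaction is `Fc1ccccc1[CH2:4][OH:6].C/[CH:2]=[N:1]/C>>Fc1ccccc1[CH:4]=[O:6].C[CH2:2][NH:1]C`. As drawn, from left to right, this step is an uncatalysed transfer of two hydrogens from an alcohol to an imine. H4-C2 and H6-N1 form, while H4-C4 and O6-H6 break. C4-O6 rises to a double bond and C2-N1 drops to a single bond. The drawn products are an aldehyde and a secondary amine.

The forecaster reasoned that the barrier would be steep because an uncatalysed transfer must pass through a highly ordered cyclic transition state. The forecaster judged that forming the aldehyde should cost roughly what saturating the imine gives back. It concluded that the step should end slightly uphill because the new bonds would fall short of the bonds lost from the alcohol.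

For what comes next, unless something else is named, an energy here is an electronic energy at ωB97M-V/def2-TZVP on geometries from B3LYP-D3(BJ)/def2-SVP in the gas phase, and a barrier is counted from the separated molecules. The calculation finds a barrier of 26.0 kcal/mol in electronic energy above the separated molecules at ωB97M-V/def2-TZVP//B3LYP-D3(BJ)/def2-SVP in the gas phase. The blind forecast of 40.0 kcal/mol for the barrier in electronic energy above the separated molecules at ωB97M-V/def2-TZVP//B3LYP-D3(BJ)/def2-SVP in the gas phase came out 14.0 kcal/mol too high.

Zero-point energy is the vibrational energy that a molecule keeps even at absolute zero. With that term in place, the step has a barrier of 24.4 kcal/mol in electronic energy with zero-point energy above the separated molecules at ωB97M-V/def2-TZVP//B3LYP-D3(BJ)/def2-SVP in the gas phase. Enthalpy comes next, with a barrier of 23.8 kcal/mol in enthalpy above the separated molecules at ωB97M-V/def2-TZVP//B3LYP-D3(BJ)/def2-SVP in the gas phase. Free energy brings a barrier of 36.6 kcal/mol in free energy (harmonic, 1 atm) above the separated molecules at ωB97M-V/def2-TZVP//B3LYP-D3(BJ)/def2-SVP in the gas phase. A different handling of the low modes brings a barrier of 37.6 kcal/mol in free energy (low modes after Grimme, 1 atm) above the separated molecules at ωB97M-V/def2-TZVP//B3LYP-D3(BJ)/def2-SVP in the gas phase. The standard state is the last thing to change, and it brings a barrier of 34.7 kcal/mol in free energy (harmonic, 1 M) above the separated molecules at ωB97M-V/def2-TZVP//B3LYP-D3(BJ)/def2-SVP in the gas phase. The low modes in that setting bring a barrier of 35.7 kcal/mol in free energy (low modes after Grimme, 1 M) above the separated molecules at ωB97M-V/def2-TZVP//B3LYP-D3(BJ)/def2-SVP in the gas phase.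

Up to here the zero has been the separated molecules. Moving the zero, the calculation has a barrier of 37.0 kcal/mol in electronic energy above the complex of the two partners at ωB97M-V/def2-TZVP//B3LYP-D3(BJ)/def2-SVP in the gas phase. The same saddle point also shows a barrier of 34.8 kcal/mol in free energy (low modes after Grimme, 1 atm) above the complex of the two partners at ωB97M-V/def2-TZVP//B3LYP-D3(BJ)/def2-SVP in the gas phase. Counted from the complex of the two partners the barrier in electronic energy at B3LYP-D3(BJ)/def2-SVP in the gas phase is 15.6 kcal/mol higher than counted from the separated molecules. Keep basis-set superposition in mind: with a double-zeta basis, partners that sit close use each other's basis functions, so the complex and the saddle point both come out a few kcal/mol too low relative to the separated molecules.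

Where does the step lead? The step has a reaction energy in electronic energy between the minima at the two ends of the path at B3LYP-D3(BJ)/def2-SVP in the gas phase that comes to 0.9 kcal/mol. It also has a reaction energy in electronic energy between the minima at the two ends of the path at ωB97M-V/def2-TZVP//B3LYP-D3(BJ)/def2-SVP in the gas phase that comes to 1.0 kcal/mol. The two sides show a reaction energy in electronic energy between the separate, relaxed molecules of the two sides at ωB97M-V/def2-TZVP//B3LYP-D3(BJ)/def2-SVP in the gas phase that comes to -4.8 kcal/mol. The blind forecast of 2.0 kcal/mol for the reaction energy in electronic energy between the separate, relaxed molecules of the two sides at ωB97M-V/def2-TZVP//B3LYP-D3(BJ)/def2-SVP in the gas phase came out 6.8 kcal/mol too high.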